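What does this step make from its two molecules, bond by bond, and what stands at each reacting atom? On the left, `FC(F)(F)[C:7]#[N+:8][S-:5]` has a trifluoromethyl group on C7, and C7 is joined by a triple bond to N8, which carries the positive formal charge; S5, bonded to N8, carries the negative one. Its partner `C[C:2](C)=[CH:1]CC#N` has two methyl groups on C2, while C1, joined to C2 by the double bond, carries one hydrogen and a cyanomethyl group. On the right stands `C[C:2]1(C)[S:5][N:8]=[C:7](C(F)(F)F)[C@@H:1]1CC#N`. As drawn, from left to right, this step is a 1,3-dipolar cycloaddition of a nitrile sulfide to an alkene. Two bonds are new on the product side: C7-C1 and S5-C2. C1-C2 drops to a single bond, and C7-N8, drawn triple on the left, is drawn double on the right. No link between two atoms is gone, and the formal charges on N8 and S5 are absent from the product. The product is one neutral molecule with a five-membered ring of one sulfur, one nitrogen and three carbons. C1 is the one stereocentre drawn in the product. The two levels differ in how the energy is computed, not in the structures: the geometries are those of B3LYP-D3(BJ)/def2-SVP; each reaction energy is taken between the separate, relaxed molecules of the two sides; the comparison is of electronic energies in the gas phase. At M06-2X/def2-TZVP this step's reaction energy is -56.6 kcal/mol; at ωB97M-V/def2-TZVP it is -61.5 kcal/mol; that is a shift of -4.9 kcal/mol. Among the 792 steps counted for this class, the same change of level shifts the reaction energy by -6.0 kcal/mol in the median, by -6.6 kcal/mol to -5.3 kcal/mol in eight of ten; this step, one of those counted, lies over that span. As to a further step of the class, the reaction energy at ωB97M-V/def2-TZVP is estimated as the one at M06-2X/def2-TZVP less 6.0 kcal/mol, allowing 0.7 kcal/mol, that span's farthest reach from its median; that margin is on the change of level alone. Worked on this step, -56.6 kcal/mol less 6.0 kcal/mol makes -62.6 kcal/mol; at ωB97M-V/def2-TZVP the calculation gives -61.5 kcal/mol; the difference, 1.1 kcal/mol, is outside the margin.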